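`[Rh+2:3]<-1<-2<-3<-4([O:1]C(C(C)(C)C)=[O:2])(<-[n:5]5c(-c6[cH:6]ccs6)c(c(n(c5SC)C)=O)C#N)<-[cH]5[cH]4[cH]1[cH-]2[cH]53`

What stays the same on both sides of this step is the company of Rh3: the five-membered carbon ring, N5 of the six-membered ring and O1 all remain on the metal. The thiophene also stays joined to that six-membered ring, which carries methylthio, methyl, cyano and oxo groups. The step reads: `[Rh+2:3]<-1<-2<-3<-4([O:1]C(C(C)(C)C)=[O:2])(<-[n:5]5c(-c6[cH:6]ccs6)c(c(n(c5SC)C)=O)C#N)<-[cH]5[cH]4[cH]1[cH-]2[cH]53>>[Rh+2:3]<-1<-2<-3<-4<-5(<-[O:1]=C(C(C)(C)C)[OH:2])(<-[cH]6[cH-]4[cH]3[cH]1[cH]26)[c:6]1c(-c2c(c(n(c([n:5]25)SC)C)=O)C#N)scc1`. Both energies and geometries were obtained with OrbMol v2, a neural network potential. Arrows in the drawing mark ligand atoms that lend electrons to the metal, and arrows from neighbouring carbons stand for one side-on hold, and at the start Rh3 bears cyclopentadienyl and pivalate. The carboxylate bears a tertiary butyl group, and O1 and O2 are its oxygens. C6 is the thiophene carbon next to the one joined to the six-membered ring, and it carries H6 at the start. By the drawing, Rh3-C6 and H6-O2 form, and C6-H6 breaks. As drawn, the step is a metalation of an aromatic carbon by rhodium, with the proton passed to a bound carboxylate. The new bond completes a five-membered ring of Rh3, N5, two carbons and C6, and H6 ends on O2, leaving a carboxylic acid held through O1.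

The drawing leaves matters open. How far from the metal does C6 begin? Does H6 travel in line between C6 and O2? Does N5 hold its place while the carbon arrives?

For the shape, begin with the atoms of the new bond. It is not drawn, but at the start C6 is in contact with Rh3, and Rh3-C6 passes from 2.51 Å through 2.19 Å at the top to 2.01 Å. The moving hydrogen comes next. At the outset C6-H6 is 1.08 Å, at the top 1.26 Å, and at the top H6-O2 is 1.39 Å, at the finish 0.98 Å. At the top the angle C6-H6-O2 comes to 171°, and the angle O1-Rh3-C6 measures 98° at the top. The other bonds to the metal answer the last question. Rh3-N5 is 2.10 Å at the outset, 2.14 Å at the top and 2.13 Å at the finish, and the angle N5-Rh3-C6 goes from 78° at the top to 78° at the finish. At the top Rh3-O1 stands at 2.06 Å; it is 2.04 Å at the outset and 2.13 Å at the finish.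

Now the energies. OrbMol v2 approximates ωB97M-V/def2-TZVPD, and a small network trained at that level on similar steps corrected the electronic energies. The whole is a cation with one charge, treated without a counterion. Barriers count from the starting minimum, in gas-phase electronic energy. The path passes through a saddle point 8.0 kcal/mol above the start. The barrier belongs to a single initial conformer. The barrier is counted from the form with a free carboxylate arm, not from the chelate. The end lies 14.2 kcal/mol below the start, which leaves a return barrier of 22.2 kcal/mol. The electronic energies hold no zero-point energy, while a hydrogen moves in this step. The remaining steps of the cycle were not computed.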